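Let's start with the drawing, and with what sits where: `C[C:6]1=[CH:8]C[CH:2]=[CH:5]1.FC(F)C[CH:4]=[O:9]>>C[C:6]1=[CH:5][C@H:2]2C[C@@H:8]1[C@H:4](CC(F)F)[O:9]2`.

Look at the five-membered ring on the left. C8 and C2, the two ends of the diene, each carry a hydrogen, and a methylene links them. The methyl group sits on C6, right next to C8, while C5 next to C2 carries a hydrogen. Now the aldehyde. C4 carries a hydrogen and a methylene that leads to a difluoromethyl end, and O9 is the doubly bonded oxygen on C4.

The step drawn here, read from left to right, is a hetero-Diels-Alder reaction of a diene with a heterodienophile.

What has to change? Two bonds form, C8-C4 and C2-O9. C6-C5 rises to a double bond, and C8-C6, C5-C2 and C4-O9 each drop to a single bond. At the transition state the reacting atoms form a ring of six atoms, and the shape is exo.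

How high is the climb to that saddle point? And which number do you quote, when one saddle point can be quoted as several?

For a start, what follows is electronic energy at ωB97M-V/def2-TZVP on geometries from B3LYP-D3(BJ)/def2-SVP in the gas phase, with each barrier counted from the separated molecules, wherever nothing else is named. Your opening answer is then a 17.6 kcal/mol barrier above the separated molecules, in electronic energy at ωB97M-V/def2-TZVP//B3LYP-D3(BJ)/def2-SVP in the gas phase. Your next stop is zero-point energy, and there you find a 19.9 kcal/mol barrier above the separated molecules, in electronic energy with zero-point energy at ωB97M-V/def2-TZVP//B3LYP-D3(BJ)/def2-SVP in the gas phase.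

What is an enthalpy of activation? It is the heat taken up at constant pressure on the way to the saddle point, with vibrational and thermal terms included. Here the calculation arrives at a 19.1 kcal/mol barrier above the separated molecules, in enthalpy at ωB97M-V/def2-TZVP//B3LYP-D3(BJ)/def2-SVP in the gas phase.

And free energy? The saddle point now carries a 32.9 kcal/mol barrier above the separated molecules, in free energy (harmonic, 1 atm) at ωB97M-V/def2-TZVP//B3LYP-D3(BJ)/def2-SVP in the gas phase. Treat the low modes differently and you have a 33.5 kcal/mol barrier above the separated molecules, in free energy (low modes after Grimme, 1 atm) at ωB97M-V/def2-TZVP//B3LYP-D3(BJ)/def2-SVP in the gas phase. What about the standard state? The harmonic treatment then gives a 31.0 kcal/mol barrier above the separated molecules, in free energy (harmonic, 1 M) at ωB97M-V/def2-TZVP//B3LYP-D3(BJ)/def2-SVP in the gas phase. The Grimme treatment gives a 31.6 kcal/mol barrier above the separated molecules, in free energy (low modes after Grimme, 1 M) at ωB97M-V/def2-TZVP//B3LYP-D3(BJ)/def2-SVP in the gas phase.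

Now keep the geometries and change the level. On the geometries optimised at B3LYP-D3(BJ)/def2-SVP, the saddle point's and those of the minima on both sides, the barrier in electronic energy above the separated molecules in the gas phase comes to 14.3 kcal/mol at B3LYP-D3(BJ)/def2-SVP, 20.2 kcal/mol at B3LYP/6-31G(d), 19.3 kcal/mol at ωB97X-D/def2-TZVP and 17.6 kcal/mol at ωB97M-V/def2-TZVP. Take the geometry's own level as your reference. Set against B3LYP-D3(BJ)/def2-SVP, B3LYP/6-31G(d)//B3LYP-D3(BJ)/def2-SVP raises the barrier, counted from the separated molecules, by 5.9 kcal/mol; both barriers are in electronic energy in the gas phase. Likewise, set against B3LYP-D3(BJ)/def2-SVP, ωB97X-D/def2-TZVP//B3LYP-D3(BJ)/def2-SVP raises the barrier, counted from the separated molecules, by 5.0 kcal/mol; both barriers are in electronic energy in the gas phase.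

Where does the step lead? The step has a reaction energy that comes to -10.5 kcal/mol between the minima at the two ends of the path, in electronic energy at ωB97M-V/def2-TZVP//B3LYP-D3(BJ)/def2-SVP in the gas phase. It also has a reaction energy that comes to -6.0 kcal/mol between the minima at the two ends of the path, in electronic energy at B3LYP-D3(BJ)/def2-SVP in the gas phase.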